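`C[C:3]([CH:8]=[CH2:1])=[CH2:9].CN(C)C(=O)C[CH:7]=[O:2]`

A methyl group sits on C3 of the diene `[CH2:1]=[CH:8][C:3](=[CH2:9])C`, beside the methylene end C9, and C8 links C3 to the other methylene end, C1. The aldehyde `CN(C)C(=O)C[CH:7]=[O:2]` has its carbonyl carbon C7 bonded to O2 and to a methylene, which carries the dimethylamide group. The step joins the two partners as `C[C:3]([CH:8]=[CH2:1])=[CH2:9].CN(C)C(=O)C[CH:7]=[O:2]>>CN(C)C(=O)C[C@H:7]1[CH2:9][C:3](C)=[CH:8][CH2:1][O:2]1`. The step drawn here, read from left to right, is a hetero-Diels-Alder reaction of a diene with a heterodienophile. Two bonds form, C9-C7 and C1-O2. C3-C8 rises to a double bond, while C9-C3, C8-C1 and C7-O2 each drop to a single bond. The ring of the product holds six atoms: C7, C9, C3, C8, C1 and O2. At the transition state the reacting atoms form a ring of six atoms, in an endo arrangement.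

The forecaster reasoned that the aldehyde would be only weakly activated since a methylene insulated its amide from the carbonyl. It expected a neutral diene to attack this carbonyl with no Lewis acid to help. It expected a barrier well above that of an all-carbon cycloaddition with an activated partner. The forecaster judged that trading one carbon-carbon pi bond and the carbon-oxygen pi bond for two sigma bonds would release energy. It expected less release than in the all-carbon case since the carbonyl pi bond should be strong. It guessed a moderately downhill reaction energy.

The level is ωB97M-V/def2-TZVP//B3LYP-D3(BJ)/def2-SVP in the gas phase, the energies are given in electronic energy and a barrier is counted from the separated molecules, unless something else is named. The calculation gives a barrier that comes to 24.1 kcal/mol in electronic energy above the separated molecules at ωB97M-V/def2-TZVP//B3LYP-D3(BJ)/def2-SVP in the gas phase. The blind forecast of 29.0 kcal/mol for the barrier in electronic energy above the separated molecules at ωB97M-V/def2-TZVP//B3LYP-D3(BJ)/def2-SVP in the gas phase came out 4.9 kcal/mol too high. Zero-point energy enters next, with a barrier that comes to 25.7 kcal/mol in electronic energy with zero-point energy above the separated molecules at ωB97M-V/def2-TZVP//B3LYP-D3(BJ)/def2-SVP in the gas phase. The enthalpy scale shows a barrier that comes to 25.0 kcal/mol in enthalpy above the separated molecules at ωB97M-V/def2-TZVP//B3LYP-D3(BJ)/def2-SVP in the gas phase. The free energy comes next, with a barrier that comes to 38.6 kcal/mol in free energy (harmonic, 1 atm) above the separated molecules at ωB97M-V/def2-TZVP//B3LYP-D3(BJ)/def2-SVP in the gas phase. Low modes after Grimme bring a barrier that comes to 39.6 kcal/mol in free energy (low modes after Grimme, 1 atm) above the separated molecules at ωB97M-V/def2-TZVP//B3LYP-D3(BJ)/def2-SVP in the gas phase. The standard state of a free energy for a dissolved species fixes its concentration at unit molarity. With that standard state the harmonic treatment gives a barrier that comes to 36.7 kcal/mol in free energy (harmonic, 1 M) above the separated molecules at ωB97M-V/def2-TZVP//B3LYP-D3(BJ)/def2-SVP in the gas phase, and the low-mode treatment gives a barrier that comes to 37.7 kcal/mol in free energy (low modes after Grimme, 1 M) above the separated molecules at ωB97M-V/def2-TZVP//B3LYP-D3(BJ)/def2-SVP in the gas phase.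

The count can also start from the complex of the two partners. That start yields a barrier that comes to 26.0 kcal/mol in electronic energy above the complex of the two partners at ωB97M-V/def2-TZVP//B3LYP-D3(BJ)/def2-SVP in the gas phase. The harmonic free energy from the same start gives a barrier that comes to 30.3 kcal/mol in free energy (harmonic, 1 atm) above the complex of the two partners at ωB97M-V/def2-TZVP//B3LYP-D3(BJ)/def2-SVP in the gas phase.

The step has a reaction energy that comes to -29.0 kcal/mol in electronic energy between the separate, relaxed molecules of the two sides at ωB97M-V/def2-TZVP//B3LYP-D3(BJ)/def2-SVP in the gas phase. The blind forecast of -18.0 kcal/mol for the reaction energy in electronic energy between the separate, relaxed molecules of the two sides at ωB97M-V/def2-TZVP//B3LYP-D3(BJ)/def2-SVP in the gas phase came out 11.0 kcal/mol too high. The path has a reaction energy that comes to -24.0 kcal/mol in electronic energy between the minima at the two ends of the path at ωB97M-V/def2-TZVP//B3LYP-D3(BJ)/def2-SVP in the gas phase. The path also shows a reaction energy that comes to -22.8 kcal/mol in electronic energy between the minima at the two ends of the path at B3LYP-D3(BJ)/def2-SVP in the gas phase.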